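Student: Here is the step I am looking at, `Fc1ccccc1C(c1ccccc1F)[S@@H+:9][SiH2-:2]>>Fc1ccccc1C(c1ccccc1F)[S:9][SiH3:2]`: how high is its barrier, and how much does that number depend on the level of theory?

Tutor: Start with the bonds. Si2-H9 forms and S9-H9 breaks. Now read the two sides of the drawing. On the left, S9 holds H9, carries a positive formal charge and is bonded to Si2, which carries a negative formal charge and two hydrogens of its own. The third bond at S9 goes to a carbon that bears two fluorophenyl rings, each with its fluorine next to the point of attachment. On the right, the former H9 is bonded to Si2, which has three hydrogens, S9 has none, and both formal charges are gone.

The step drawn here, read from left to right, is a shift of a hydrogen from sulfur to silicon in the Lewis adduct of a silylene with a single thiol molecule, the second half of the insertion into the S-H bond, computed in the gas phase.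

The saddle point and the minima on both sides were optimised at B3LYP-D3(BJ)/def2-SVP in the gas phase, and every other level is a single point on those geometries. Your question therefore splits in two. What does it cost to carry H9 from S9 to Si2 at the level of the geometry? And what number does each of the other levels put on this saddle point?

What follows is electronic energy at B3LYP-D3(BJ)/def2-SVP in the gas phase, with each barrier counted from the reactant at its lowest located minimum, wherever nothing else is named. In the calculation, the passage of H9 from S9 to Si2 meets a barrier of 16.0 kcal/mol in electronic energy above the reactant at its lowest located minimum at B3LYP-D3(BJ)/def2-SVP in the gas phase. Turn to the first single-point level, which gives a barrier of 16.2 kcal/mol in electronic energy above the reactant at its lowest located minimum at B3LYP/6-31G(d)//B3LYP-D3(BJ)/def2-SVP in the gas phase. The second single-point level brings a barrier of 18.6 kcal/mol in electronic energy above the reactant at its lowest located minimum at B3LYP-D3(BJ)/6-31G(d)//B3LYP-D3(BJ)/def2-SVP in the gas phase.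

What about the other end of the path, the product `Fc1ccccc1C(S[SiH3])c1ccccc1F`? For the whole step from `Fc1ccccc1C([SH+][SiH2-])c1ccccc1F`, the calculation has a reaction energy that comes to -42.7 kcal/mol in electronic energy between the reactant and the product, each at its lowest located minimum at B3LYP-D3(BJ)/def2-SVP in the gas phase. The first single-point level returns a reaction energy that comes to -46.5 kcal/mol in electronic energy between the reactant and the product, each at its lowest located minimum at B3LYP/6-31G(d)//B3LYP-D3(BJ)/def2-SVP in the gas phase. The second one yields a reaction energy that comes to -43.8 kcal/mol in electronic energy between the reactant and the product, each at its lowest located minimum at B3LYP-D3(BJ)/6-31G(d)//B3LYP-D3(BJ)/def2-SVP in the gas phase.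

Now back to the barrier: how far does each single-point level stand from the level of the geometry? For the first of them, in electronic energy in the gas phase, the change from B3LYP-D3(BJ)/def2-SVP to B3LYP/6-31G(d)//B3LYP-D3(BJ)/def2-SVP moves the barrier, counted from the reactant at its lowest located minimum, by 0.2 kcal/mol: the two values count as about the same. For the second, in electronic energy in the gas phase, the change from B3LYP-D3(BJ)/def2-SVP to B3LYP-D3(BJ)/6-31G(d)//B3LYP-D3(BJ)/def2-SVP raises the barrier, counted from the reactant at its lowest located minimum, by 2.6 kcal/mol.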